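`C[c:4]1[n:5][n:1][cH:11][n:7][n:9]1.C1CC1[CH:6]=[CH2:2]>>C[C@@:4]12[N:5]=[N:1][C@@H:11]([N:7]=[N:9]1)[CH2:2][C@H:6]2C1CC1`

`C[c:4]1[n:5][n:1][cH:11][n:7][n:9]1.CNC(=O)[CH:6]=[CH2:2]>>CNC(=O)[C@@H:6]1[C@@:4]2(C)[N:5]=[N:1][C@H:11]([N:7]=[N:9]2)[CH2:2]1`

One class holds both reactions shown: taken from left to right as drawn, either one is a Diels-Alder reaction of an azine with an alkene or allene.

The cyclopropyl member and the methylcarbamoyl member have the same ring on the left-hand side: a six-membered ring of C4, N5, N1, C11, N7 and N9, with a methyl group on C4 and a hydrogen on C11. Its partner in each is a terminal alkene with the double bond C6-C2, in which C2 is a methylene end. On the right-hand side of each stands one bicyclic molecule: C4 and C11 are the bridgeheads, joined by three two-atom bridges, N5-N1, N9-N7 and C6-C2. Two bonds form, C4-C6 and C11-C2. No pair of atoms loses its bond entirely. C6-C2 drops to a single bond, N5-N1 and N9-N7 rise to double bonds, and C4-N5, C4-N9, N1-C11 and N7-C11 drop to single bonds. The group that is changed stands on C6, an atom whose bonds change: on the left-hand side C6 is an alkene carbon, on the right-hand side a bridge carbon bonded to C4 and C2. In the cyclopropyl member it is a cyclopropyl group, joined to C6 through a ring carbon; in the methylcarbamoyl member it is a methylcarbamoyl group, joined to C6 through its carbonyl carbon.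

Only the medium changes; the reaction energies stay electronic and at B3LYP-D3(BJ)/def2-SVP; in the solvent model no structure is relaxed again: reactants and products stand as optimised in the gas phase; right-hand side less left-hand side, taken between the separate, relaxed molecules of the two sides: that is either member's reaction energy; lower means further towards the negative; at 1.0 kcal/mol or less apart, two reaction energies are too close to call. In the gas phase the cyclopropyl member shows a reaction energy of -22.2 kcal/mol, the methylcarbamoyl member one of -22.9 kcal/mol; neither is named as the lower, since 0.7 kcal/mol is too close to call. The cyclopropyl member's reaction energy in a conductor-like polarizable continuum model of acetonitrile amounts to -21.5 kcal/mol, the methylcarbamoyl member's to -19.3 kcal/mol: the cyclopropyl member is lower in reaction energy by 2.2 kcal/mol. The methylcarbamoyl member's reaction energy less the cyclopropyl member's equals the energy of an exchange on paper, in which the methylcarbamoyl member's reaction runs forwards and the cyclopropyl member's backwards. On going from the gas phase to the conductor-like model of acetonitrile the reaction energy of the cyclopropyl member shifts by +0.7 kcal/mol, the one of the methylcarbamoyl member by +3.6 kcal/mol; the difference reads -0.7 kcal/mol in the gas phase and +2.2 kcal/mol in the conductor-like model of acetonitrile and so changes by 2.9 kcal/mol. Within the class (319 counted pairs from 277 reactions), the median sizes are 1.5 kcal/mol for the shift of a reaction energy and 0.7 kcal/mol for the change of a difference; in eight pairs out of ten the change stays at 1.3 kcal/mol or less; 233 pairs can be ranked in the gas phase, and in the conductor-like model of acetonitrile the ranking is unchanged in 207, reversed in none and lost, as too close, in 26; this pair was itself counted for the class. Looking ahead to the next pair of this class, estimate the difference in the conductor-like model of acetonitrile by the one in the gas phase; eight times out of ten the two lie within 1.3 kcal/mol; the lower member stays the lower in 207 of 233 pairs that can be ranked; single reaction energies are shifted at least twice as much, 1.5 kcal/mol against 0.7 kcal/mol in the median; the accuracy of the continuum model is not what these counts test. In this pair the difference changes by 2.9 kcal/mol, outside the rule's 1.3 kcal/mol; in the gas phase no lower member can be named, while in the conductor-like model of acetonitrile the cyclopropyl member lies lower.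

How often such an estimate holds was counted on some computed cases of the class; for further cases it may hold less often.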